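Which bonds have to be made and broken in `Fc1ccc(/[CH:1]=[CH:6]\[CH2:4][O:2][CH:8]=[CH2:7])cc1>>Fc1ccc([C@H:1]([CH2:7][CH:8]=[O:2])[CH:6]=[CH2:4])cc1`, and what barrier does that step carry?

C7-C1 has to be made and O2-C4 has to be broken. The step drawn here, read from left to right, is a Claisen-type [3,3]-sigmatropic rearrangement of an allyl vinyl or allyl aryl ether, sulfide or amine.

Let us read the reactant from one end. It is an open-chain ether: O2 joins C4 on one side and C8 on the other. C8 carries one hydrogen and a double bond to C7, a methylene end, and these two carbons make up the vinyl group on the oxygen. C4 is a methylene carbon bonded to C6, and C6 is double-bonded to C1. C1 and C6 each carry one hydrogen. C1 also carries a para-fluorophenyl ring, a benzene ring of six carbons with the fluorine opposite the point of attachment. The double bond C6-C1 is drawn Z: the aryl ring on C1 and C4 on C6 stand on the same side of it.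

The atoms run C1, C6, C4, O2, C8, C7 along the chain, so the new bond joins its two ends. At the saddle point these six reacting atoms form a ring with a boat shape. In the same step, C8-O2 rises to a double bond, C4-C6 rises to a double bond, C7-C8 drops to a single bond and C6-C1 drops to a single bond.

The product is an open-chain aldehyde: C8 is now the aldehyde carbon with O2 as its carbonyl oxygen, C4 is the methylene end of a new vinyl group, and C1 is a stereocentre, drawn with one configuration, bearing hydrogen, the aryl ring, C6 and C7.

Geometries from B3LYP-D3(BJ)/def2-SVP; on them electronic energies in the gas phase, barriers from the reactant at its lowest located minimum. From B3LYP-D3(BJ)/def2-SVP to B3LYP-D3(BJ)/def2-TZVP this step's barrier goes from 33.9 kcal/mol to 31.9 kcal/mol: by -2.0 kcal/mol. Over 2,091 steps of the class, computed alike, that change has a median of -1.3 kcal/mol; its middle eight tenths run from -2.2 kcal/mol to -0.1 kcal/mol: this step lies inside that span. Add the class's median to a barrier at B3LYP-D3(BJ)/def2-SVP: in eight of ten or more of these steps the sum lay within 1.2 kcal/mol of the barrier at B3LYP-D3(BJ)/def2-TZVP; on a next step of the class allow for as much. For this step the sum is 32.6 kcal/mol and the barrier at B3LYP-D3(BJ)/def2-TZVP 31.9 kcal/mol: 0.7 kcal/mol apart, within the allowance.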